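Look at the groups before anything else: a carboxylic acid group sits on a methylene carbon, and that methylene carbon stands next to a carbon-carbon double bond with a hydroxyl group at each end. Here is the reaction as drawn: `O=[C:6](O)[CH2:5]/[C:3](O)=[CH:8]/O>>O=[C:6](O)[C@@:3]1(O)[C@H:8](O)[CH2:5]1`. This step is classed by the bonds that change in it: two carbon-carbon bonds form, a carbon-carbon bond breaks and a carbon-carbon double bond becomes a single bond; the other members are steps that start from one molecule, taken from a public data set and computed anew, that share this pattern. For the class it counts which bonds change and which of them share an atom, nothing else in the molecule; no member has more than 10 non-hydrogen atoms.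

Which atoms do you need to watch? Four carbons. C6 is the carboxylic acid carbon, with its carbonyl oxygen and its hydroxyl group. C5 is the methylene carbon, bonded to C6 and to C3. C3 is one end of the double bond and bears a hydroxyl group; C8, the other end, bears a hydroxyl group and one hydrogen. What has to happen to get from the left side to the right? C5-C6 breaks, and C6-C3 forms as a new bond. C5-C8 forms as well. C3-C8 drops to a single bond. At the saddle point the reacting atoms C3, C5, C6 and C8 form a ring of four atoms. And what is new in the product? A three-membered ring of C3, C5 and C8, with the carboxylic acid group and a hydroxyl group now both on C3.

In this class one molecule passes through the saddle point; its barriers here are measured from the minimum at the reactant end of the path, at B3LYP-D3(BJ)/def2-SVP, gas phase, on that level's own geometries and harmonic frequencies. Vibrations keep half a quantum each even at absolute zero: the zero-point energy; its change on the way to the saddle point goes into the barrier. -2.4 kcal/mol: that is the correction of this step, whose barrier is 79.5 kcal/mol in electronic energy and 77.1 kcal/mol with zero-point energy. 257 steps counted for the class: a median correction of -2.0 kcal/mol, four in five between -3.1 kcal/mol and -1.3 kcal/mol; this step's correction lies inside that range. Taking 2.0 kcal/mol off the electronic barrier of each of these steps gave the one with zero-point energy to within 1.1 kcal/mol in at least four cases in five: the margin to keep. Applied here the rule yields 77.5 kcal/mol, the calculation 77.1 kcal/mol; that leaves 0.4 kcal/mol, which is inside the margin.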